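The ring of atoms in which the bonds change is read from the labels of the step: `C[C:2](C)=[N+:5]=[N-:8].CN(C)C(=O)[C:7]#[N:3]>>CN(C)C(=O)[C:7]1=[N:3][N:8]=[N:5][C:2]1(C)C`. C2 carries the two methyl groups and is joined to N5, and N5 is joined to the terminal N8. In the other molecule, C7 and N3 make up the cyano group, and C7 carries the dimethylamide group. At the saddle point the reacting atoms form a ring of five atoms: C2, N5, N8, N3 and C7.

Which bonds must change in that ring? C2-C7 forms and N8-N3 forms, and these two new bonds close it. C2-N5 drops to a single bond. C7-N3, a triple bond as drawn on the left, stands as a double bond in the product.

The step drawn here, read from left to right, is a 1,3-dipolar cycloaddition of a diazo compound to a cyano group.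

Where do the structures come from? The saddle point and the minima on both sides were optimised at B3LYP-D3(BJ)/def2-SVP, in the gas phase. Every other level in this text is a single point on those geometries.

What are the barrier and the reaction energy at the level of the geometries? Unless something else is named, an energy here is an electronic energy at B3LYP-D3(BJ)/def2-SVP in the gas phase and a barrier is counted from the separated molecules. The calculation gives the step a 6.3 kcal/mol barrier in electronic energy above the separated molecules at B3LYP-D3(BJ)/def2-SVP in the gas phase. For the two sides of the reaction it has a reaction energy of -18.7 kcal/mol in electronic energy between the separate, relaxed molecules of the two sides at B3LYP-D3(BJ)/def2-SVP in the gas phase.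

What happens to these numbers when only the basis set in the name is changed? That level is B3LYP-D3(BJ)/def2-TZVP. The step there has a 10.2 kcal/mol barrier in electronic energy above the separated molecules at B3LYP-D3(BJ)/def2-TZVP//B3LYP-D3(BJ)/def2-SVP in the gas phase. Its two sides stand at a reaction energy of -13.5 kcal/mol in electronic energy between the separate, relaxed molecules of the two sides at B3LYP-D3(BJ)/def2-TZVP//B3LYP-D3(BJ)/def2-SVP in the gas phase. Set against B3LYP-D3(BJ)/def2-SVP, B3LYP-D3(BJ)/def2-TZVP//B3LYP-D3(BJ)/def2-SVP raises the barrier, counted from the separated molecules, by 3.9 kcal/mol; both barriers are in electronic energy in the gas phase.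

And with another functional and another basis set at once? Now the level is M06-2X/6-311+G(d,p). This single point puts the step at a 9.6 kcal/mol barrier in electronic energy above the separated molecules at M06-2X/6-311+G(d,p)//B3LYP-D3(BJ)/def2-SVP in the gas phase. For the two sides it yields a reaction energy of -19.9 kcal/mol in electronic energy between the separate, relaxed molecules of the two sides at M06-2X/6-311+G(d,p)//B3LYP-D3(BJ)/def2-SVP in the gas phase. Set against B3LYP-D3(BJ)/def2-SVP, M06-2X/6-311+G(d,p)//B3LYP-D3(BJ)/def2-SVP raises the barrier, counted from the separated molecules, by 3.3 kcal/mol; both barriers are in electronic energy in the gas phase.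

One name remains, ωB97M-V/def2-TZVP, which carries a third functional and the basis set of the first single point. What does it give for the step? The same saddle point comes out with a 10.2 kcal/mol barrier in electronic energy above the separated molecules at ωB97M-V/def2-TZVP//B3LYP-D3(BJ)/def2-SVP in the gas phase. Its two sides stand at a reaction energy of -22.2 kcal/mol in electronic energy between the separate, relaxed molecules of the two sides at ωB97M-V/def2-TZVP//B3LYP-D3(BJ)/def2-SVP in the gas phase. Set against B3LYP-D3(BJ)/def2-SVP, ωB97M-V/def2-TZVP//B3LYP-D3(BJ)/def2-SVP raises the barrier, counted from the separated molecules, by 3.9 kcal/mol; both barriers are in electronic energy in the gas phase.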